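Which bonds have to be made and broken when this sulfur ring comes apart, and what barrier goes with that step?

Let us read the bonds off the reaction as drawn: `CC(C)[C:7]1=[CH:5][CH2:6][S:3](=O)(=O)[CH2:4][CH:2]=[CH:8]1>>CC(C)/[C:7]([CH:5]=[CH2:6])=[CH:8]/[CH:2]=[CH2:4].O=[S:3]=O`. As drawn, from left to right, this step is a cheletropic loss of sulfur dioxide from a 2,7-dihydrothiepine 1,1-dioxide to a hexa-1,3,5-triene whose middle double bond is cis along the chain.

The bonds that break are C6-S3 and C4-S3, the two links that hold the sulfur in the ring. No new bond joins two atoms that were apart; what has to be made is three carbon-carbon double bonds. The reactant is a seven-membered ring, running round as S3, C4, C2, C8, C7, C5 and C6. S3 carries two doubly bonded oxygens and stands between two methylene carbons, C4 and C6. A double bond joins C2 to C8, another joins C5 to C7, and a single bond links C7 to C8. C2, C5 and C8 each bear one hydrogen, and C7 bears the isopropyl group. In the step, C6-C5, C7-C8 and C2-C4 each rise to a double bond, and C5-C7 and C8-C2 each drop to a single bond. The product is an open chain with C4 and C6 as methylene ends, and S3 leaves with its two oxygens as sulfur dioxide.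

Geometries from B3LYP-D3(BJ)/def2-SVP; on them electronic energies in the gas phase, barriers from the reactant at its lowest located minimum. This step's barrier reads 19.6 kcal/mol at B3LYP/def2-SVP and 21.4 kcal/mol at B3LYP-D3(BJ)/def2-SVP, a move by +1.8 kcal/mol. In its class the 137 steps computed alike have a median move of +1.6 kcal/mol; eight of ten of those steps lie between +0.9 kcal/mol and +1.8 kcal/mol: this step lies at the upper edge of that span. The class's median added to the barrier at B3LYP/def2-SVP estimates the barrier at B3LYP-D3(BJ)/def2-SVP for a next step computed alike, 0.7 kcal/mol being the allowance: among the steps counted the allowance covered eight of ten or more. With nothing added this step's barriers at B3LYP/def2-SVP and at B3LYP-D3(BJ)/def2-SVP lie 1.8 kcal/mol apart; the sum with the median is 21.2 kcal/mol, 0.2 kcal/mol the distance left: within the allowance. This step is one of the 137 steps counted. This step's barrier is better taken from ωB97M-V/def2-TZVP, which on the same geometries gives 38.5 kcal/mol.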